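`C[C:9]([CH:2]=[CH2:3])=[CH2:5].CC(=O)OC[CH:4]=[O:7]`

The diene carries a methyl group on C9, next to its methylene end C5. Its other methylene end is C3, bonded to C2. The aldehyde carbon C4 is double-bonded to O7 and carries the acetoxymethyl group. The step as drawn is `C[C:9]([CH:2]=[CH2:3])=[CH2:5].CC(=O)OC[CH:4]=[O:7]>>CC(=O)OC[C@H:4]1[CH2:5][C:9](C)=[CH:2][CH2:3][O:7]1`.

The step drawn here, read from left to right, is a hetero-Diels-Alder reaction of a diene with a heterodienophile.

What has to change? Two bonds form, C5-C4 and C3-O7, and they close a ring of six atoms. C4-O7 drops to a single bond. C9-C2 rises to a double bond, while C5-C9 and C2-C3 drop to single bonds. At the transition state the reacting atoms form a ring of six atoms, and the acetoxymethyl group stands exo.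

How hard should the climb be? The forecaster reasoned that a plain carbonyl would be a poor dienophile. The acetoxymethyl group should make it a slightly better acceptor but no strong activator. The forecaster expected a barrier above that of a good carbon dienophile with the same diene.

And how much energy should the step release? The forecaster reasoned that trading two pi bonds for two sigma bonds would release energy. It thought the strong carbon-oxygen pi bond and the lost conjugation of the diene would take some of that back. It expected less release than from an all-carbon cycloaddition.

How high is the climb in the calculation? Unless something else is named, barriers are counted from the separated molecules and given in electronic energy, in the gas phase, at ωB97M-V/def2-TZVP//B3LYP-D3(BJ)/def2-SVP. The saddle point lies at a barrier of 25.1 kcal/mol in electronic energy above the separated molecules at ωB97M-V/def2-TZVP//B3LYP-D3(BJ)/def2-SVP in the gas phase. The blind forecast of 27.0 kcal/mol for the barrier in electronic energy above the separated molecules at ωB97M-V/def2-TZVP//B3LYP-D3(BJ)/def2-SVP in the gas phase was 1.9 kcal/mol too high, which counts as a hit.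

What becomes of that number in other kinds of energy? Next comes a barrier of 26.7 kcal/mol in electronic energy with zero-point energy above the separated molecules at ωB97M-V/def2-TZVP//B3LYP-D3(BJ)/def2-SVP in the gas phase. The enthalpy entry is a barrier of 26.1 kcal/mol in enthalpy above the separated molecules at ωB97M-V/def2-TZVP//B3LYP-D3(BJ)/def2-SVP in the gas phase. Free energy brings a barrier of 38.4 kcal/mol in free energy (harmonic, 1 atm) above the separated molecules at ωB97M-V/def2-TZVP//B3LYP-D3(BJ)/def2-SVP in the gas phase. The change of standard state brings a barrier of 36.5 kcal/mol in free energy (harmonic, 1 M) above the separated molecules at ωB97M-V/def2-TZVP//B3LYP-D3(BJ)/def2-SVP in the gas phase.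

One further treatment touches the soft vibrations. The treatment of low modes after Grimme places each vibration's entropy between that of a harmonic oscillator and that of a free rotor, nearer the rotor the softer the vibration, while zero-point energy and enthalpy stay harmonic. It brings a barrier of 40.0 kcal/mol in free energy (low modes after Grimme, 1 atm) above the separated molecules at ωB97M-V/def2-TZVP//B3LYP-D3(BJ)/def2-SVP in the gas phase. Its counterpart for the other standard state is a barrier of 38.1 kcal/mol in free energy (low modes after Grimme, 1 M) above the separated molecules at ωB97M-V/def2-TZVP//B3LYP-D3(BJ)/def2-SVP in the gas phase.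

What do other levels make of the same geometries? One set of structures, the saddle point and the minima on both sides as optimised at B3LYP-D3(BJ)/def2-SVP, gives a barrier in electronic energy above the separated molecules in the gas phase of 19.1 kcal/mol at B3LYP-D3(BJ)/def2-SVP, 25.3 kcal/mol at M06-2X/def2-TZVP, 24.3 kcal/mol at ωB97X-D/6-311+G(d,p), 25.7 kcal/mol at ωB97X-D/def2-TZVP and 25.1 kcal/mol at ωB97M-V/def2-TZVP.

What is the size of each shift? To begin with, in electronic energy in the gas phase, the change from B3LYP-D3(BJ)/def2-SVP to M06-2X/def2-TZVP//B3LYP-D3(BJ)/def2-SVP raises the barrier, counted from the separated molecules, by 6.2 kcal/mol. Next, in electronic energy in the gas phase, the change from B3LYP-D3(BJ)/def2-SVP to ωB97X-D/6-311+G(d,p)//B3LYP-D3(BJ)/def2-SVP raises the barrier, counted from the separated molecules, by 5.2 kcal/mol. Lastly, in electronic energy in the gas phase, the change from B3LYP-D3(BJ)/def2-SVP to ωB97X-D/def2-TZVP//B3LYP-D3(BJ)/def2-SVP raises the barrier, counted from the separated molecules, by 6.6 kcal/mol.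

Where does the step lead? The path shows a reaction energy that comes to -26.9 kcal/mol in electronic energy between the minima at the two ends of the path at ωB97M-V/def2-TZVP//B3LYP-D3(BJ)/def2-SVP in the gas phase. The same path has a reaction energy that comes to -24.8 kcal/mol in electronic energy between the minima at the two ends of the path at B3LYP-D3(BJ)/def2-SVP in the gas phase. The relaxed molecules show a reaction energy that comes to -28.5 kcal/mol in electronic energy between the separate, relaxed molecules of the two sides at ωB97M-V/def2-TZVP//B3LYP-D3(BJ)/def2-SVP in the gas phase. On the energy of the whole step, the blind forecast of -18.0 kcal/mol for the reaction energy in electronic energy between the separate, relaxed molecules of the two sides at ωB97M-V/def2-TZVP//B3LYP-D3(BJ)/def2-SVP in the gas phase was 10.5 kcal/mol too high.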